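The forecaster could see the structures, the bonds that change, the level of theory and the medium. It could see no energy, length, bond order or charge from the calculation. The reaction as drawn is `Cl[C:7]([CH:1]=[CH2:5])=[CH2:4].Fc1c(F)c(F)c(C[CH:3]=[O:2])c(F)c1F>>Fc1c(F)c(F)c(C[C@H:3]2[CH2:5][CH:1]=[C:7](Cl)[CH2:4][O:2]2)c(F)c1F`. As drawn, from left to right, this step is a hetero-Diels-Alder reaction of a diene with a heterodienophile. Partner A is `[CH2:5]=[CH:1][C:7](=[CH2:4])Cl`, which bears C1, C4, C5 and C7, and partner B is `[O:2]=[CH:3]Cc1c(F)c(F)c(F)c(F)c1F`, which bears O2 and C3.

The chain of partner A runs C4, C7, C1, C5, with chlorine on C7 and a methylene carbon at each end. C3 and O2 are the carbon and oxygen of the aldehyde group of partner B. C3 also carries one hydrogen and a methylene linked to a pentafluorophenyl ring. Two bonds form, C5-C3 and C4-O2, and these close a ring of six atoms in the product, with O2 as its one oxygen. C1-C7 rises to a double bond. C5-C1 drops to a single bond, as do C7-C4 and C3-O2. The transition state of this path is exo, with the reacting atoms in a ring of six atoms.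

The forecaster judged the carbonyl of partner B a poor dienophile and the diene only weakly activated. It reasoned that the chlorine on C7 would leave neither partner strongly polarized toward the other. The forecaster thought the pentafluorophenyl ring would help the step a little by induction through the methylene. It concluded that the uncatalysed step would have little help in getting over its barrier. The forecaster expected the two new bonds to be unequal at the transition state. It reasoned that C5-C3 would join the more nucleophilic diene terminus to the electrophilic carbonyl carbon and would be the more advanced bond, though it was probably mistaken in taking C5 for that terminus, which with chlorine on C7 should be C4. It argued that C4-O2 should stay long because oxygen would be a poor partner for the diene carbon until charge had built at C3. The forecaster pictured both bonds still well beyond their final lengths and the diene only partly flattened. It concluded that the transition state would be early.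

The calculation takes up these questions one at a time, and the height of the barrier comes first. Energies are given in electronic energy at ωB97M-V/def2-TZVP//B3LYP-D3(BJ)/def2-SVP in the gas phase and a barrier is counted from the separated molecules, unless something else is named. The height can be split into distortion and interaction: the 25.3 kcal/mol of electronic energy to distort partner A, the 14.9 kcal/mol of electronic energy to distort partner B and the electronic interaction energy of -17.3 kcal/mol between them add up to the barrier of 22.9 kcal/mol in electronic energy above the separated molecules at B3LYP-D3(BJ)/def2-SVP in the gas phase. The climb comes out as a barrier that comes to 28.5 kcal/mol above the separated molecules, in electronic energy at ωB97M-V/def2-TZVP//B3LYP-D3(BJ)/def2-SVP in the gas phase. The blind forecast of 24.0 kcal/mol for the barrier in electronic energy above the separated molecules at ωB97M-V/def2-TZVP//B3LYP-D3(BJ)/def2-SVP in the gas phase was 4.5 kcal/mol too low. The path has a single stage, with a -29.6 kcal/mol reaction energy between the separate, relaxed molecules of the two sides, in electronic energy at ωB97M-V/def2-TZVP//B3LYP-D3(BJ)/def2-SVP in the gas phase.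

The two forming bonds are the next matter. For the new carbon-carbon bond the optimised path has C5-C3 at 1.53 Å at the product end of the path and C5-C3 at 2.11 Å at the transition state. The forecast of 2.12 Å for C5-C3 was 0.01 Å too long, which counts as a hit. For the new carbon-oxygen bond the same path has C4-O2 at 1.41 Å at the product end of the path and C4-O2 at 2.02 Å at the transition state. The forecast of 2.40 Å for C4-O2 was 0.38 Å too long.

The orbitals of the separate molecules come next. Partner A has the HOMO of partner A at -6.7 eV at B3LYP-D3(BJ)/def2-SVP and the LUMO of partner A at -1.3 eV at B3LYP-D3(BJ)/def2-SVP. Partner B has the HOMO of partner B at -7.2 eV at B3LYP-D3(BJ)/def2-SVP and the LUMO of partner B at -1.2 eV at B3LYP-D3(BJ)/def2-SVP. Between the two molecules, the gap from the HOMO of partner A to the LUMO of partner B at B3LYP-D3(BJ)/def2-SVP, 5.5 eV, is smaller than the gap from the HOMO of partner B to the LUMO of partner A at B3LYP-D3(BJ)/def2-SVP, 6.0 eV.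

The electron count at the reacting atoms is a further matter. Here by bond order is meant the Wiberg bond order in the IAO basis, by charge the IAO charge, at B3LYP-D3(BJ)/def2-SVP. Between the partners, partner A has given up 0.19 e of charge at the transition state, and partner B has taken up 0.19 e of charge at the transition state. At one diene end the calculation has C5 with a charge of -0.29 e at the reactant end of the path and C5 with a charge of -0.29 e at the transition state. At the other end it has C4 with a charge of -0.29 e at the reactant end of the path and C4 with a charge of -0.14 e at the transition state. The carbonyl oxygen appears as O2 with a charge of -0.37 e at the reactant end of the path and O2 with a charge of -0.42 e at the transition state.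

What remains is the look of the transition state, and the bond orders speak to it. The forming bonds appear as C5-C3 with a bond order of 0.43 and C4-O2 with a bond order of 0.36. The chain of partner A has C1-C7 with a bond order of 1.38, C5-C1 with a bond order of 1.45 and C7-C4 with a bond order of 1.44. The carbonyl of partner B has C3-O2 with a bond order of 1.47. Along the way to the product, C5-C3 has covered 43% of the way to its product bond order, and C4-O2 has covered 37% of the way to its product bond order. On average the two forming bonds stand at 40% of their change in bond order, with a synchronicity of 0.93 at the transition state. The blind forecast that the transition state would be early does not hold: this is a central transition state.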